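`CC(=O)[C:6]1=[CH:7][C@H:1](c2ccccc2)[O:3][C:9](=O)[CH2:5]1>>CC(=O)[C:6](/[CH:7]=[CH:1]/c1ccccc1)=[CH2:5].O=[C:9]=[O:3]`

`O=[C:9]1[CH2:5][C:6](Cl)=[CH:7][C@H:1](c2ccccc2)[O:3]1>>O=[C:9]=[O:3].Cl[C:6](=[CH2:5])/[CH:7]=[CH:1]/c1ccccc1`

As drawn, from left to right, either reaction is a retro-hetero-Diels-Alder loss of carbon dioxide from a 3,6-dihydro-2-pyranone to a diene.

One change separates the two reactants: C6 carries an acetyl group in the acetyl member and a chlorine atom in the chloro member. Everything else is drawn alike. Each reactant is a six-membered cyclic ester, with C1, O3, C9, C5, C6 and C7 making up the ring. O3 is the ring oxygen and C9 the carbonyl carbon. C5 is a methylene between C9 and C6, C6 and C7 share the ring's double bond, and C1 is a stereocentre bearing a phenyl group and one hydrogen.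

For both members, two bonds break: C5-C9 and C1-O3. Around the ring, C5-C6 rises to a double bond, C7-C1 rises to a double bond, C6-C7 drops to a single bond, and O3-C9 rises to a double bond.

Note for later: the changed group sits on C6, an atom that neither gains nor loses a bond to another atom. It is directly next to C5, which loses its bond to C9.

C9 and O3 leave with the carbonyl oxygen as carbon dioxide. The other product is an open-chain diene running C5, C6, C7, C1, with a methylene end at C5, the changed group still on C6, the phenyl group on C1, and the C7-C1 double bond drawn trans.

The geometries come from B3LYP-D3(BJ)/def2-SVP for both levels; two barriers that lie 1.0 kcal/mol or less apart count as too close to call; both members' barriers are counted from the reactant at its lowest located minimum; the barriers are given in electronic energy, in the gas phase.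

At B3LYP-D3(BJ)/def2-SVP, the acetyl member has a barrier of 31.3 kcal/mol and the chloro member one of 29.7 kcal/mol: the chloro member has the lower barrier, by 1.6 kcal/mol.

At ωB97M-V/def2-TZVP one finds a barrier of 39.1 kcal/mol for the acetyl member and of 37.0 kcal/mol for the chloro member; the gap is 2.1 kcal/mol, and the lower barrier is the chloro member's.

The change from B3LYP-D3(BJ)/def2-SVP to ωB97M-V/def2-TZVP moves the acetyl member's barrier by +7.8 kcal/mol and the chloro member's by +7.3 kcal/mol; the gap between the two, counted as the chloro member's barrier less the acetyl member's, changes from -1.6 kcal/mol to -2.1 kcal/mol, by 0.5 kcal/mol.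

Across 387 counted pairs of 306 reactions in this class, 5.7 kcal/mol is the median size of a barrier's move and 0.6 kcal/mol that of a gap's; eight of ten gaps move by 1.3 kcal/mol or less; counted over the 267 pairs whose gap is called at B3LYP-D3(BJ)/def2-SVP: the same order at ωB97M-V/def2-TZVP in 226, the other order in none, too close to call in 41; this pair is among those counted.

Should a further pair of this class come up, the gap at B3LYP-D3(BJ)/def2-SVP carries over to ωB97M-V/def2-TZVP as it is, within 1.3 kcal/mol in eight cases of ten; a single barrier is another matter: its median move, 5.7 kcal/mol, is at least twice the gap's, 0.6 kcal/mol; how true either level is lies outside these numbers.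

The gap of this pair moves by 0.5 kcal/mol, which lies within the 1.3 kcal/mol that covers eight cases of ten; the pair's order holds: the chloro member has the lower barrier at B3LYP-D3(BJ)/def2-SVP and at ωB97M-V/def2-TZVP.

How often such an estimate holds was counted on some computed cases of the class; for further cases it may hold less often.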